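Here is the problem as it is set. We put `C=[N:3][O:2]C.C[CH:7]([OH:9])[NH2:6]>>[H]/[N:6]=[CH:7]/C.C[OH:2].C=[N:3][OH:9]` on the board, a step between `C=NOC` and `CC(N)O` that gives three molecules. How high is the barrier, and what kind of transition state does the step have? On the convention: what follows is electronic energy at B3LYP-D3/TZVP in the gas phase wherever nothing else is named, with each barrier counted from the separate reactants, each as the data set optimised it on its own. The RGD1 data set gives the energies, at B3LYP-D3/TZVP; ours, on the set's geometries, are the bond orders and charges, at B3LYP-D3(BJ)/def2-SVP; the set assigned the saddle point to this reaction with a trained classifier, and it reports no path followed from it at a DFT level.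

We begin with what the drawing tells us. In the reactants, O2 carries a methyl group and is bonded to N3, which is doubly bonded to a methylene carbon. In the other reactant, C7 carries a methyl group, the hydroxyl oxygen O9 and the amino nitrogen N6, and H6 is one of the hydrogens on N6. In the products, O9 sits on N3, the former H6 sits on O2, and C7 and N6 share a double bond. We can list the changes bond by bond. O9-N3 forms. H6-O2 forms. O2-N3 breaks. N6-H6 breaks. C7-O9 breaks. C7-N6 rises to a double bond. The six reacting atoms C7, O9, N3, O2, H6 and N6 close a ring at the saddle point.

What would one say about the height before seeing any number? The forecaster reasoned that substitution at a doubly bonded nitrogen by a neutral hydroxyl oxygen should be intrinsically difficult. It reasoned that the amino lone pair and the methyl group on C7 would help the carbon-oxygen cleavage. The forecaster argued that nothing is charged, so no strong electrostatic drive would be available, and the barrier should be high. For this case the calculation gives a barrier in electronic energy at B3LYP-D3/TZVP in the gas phase (above the separate reactants, each as the data set optimised it on its own) that comes to 64.6 kcal/mol. On the height: the blind forecast of 45.0 kcal/mol for the barrier in electronic energy at B3LYP-D3/TZVP in the gas phase (above the separate reactants, each as the data set optimised it on its own) came out 19.6 kcal/mol too low.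

We also want the other side of the hill. Between the two sides the calculation gives a reaction energy in electronic energy at B3LYP-D3/TZVP in the gas phase (between the molecules of the two sides, each as the data set optimised it on its own) that comes to 17.7 kcal/mol. For the way back it gives a 46.9 kcal/mol reverse barrier in electronic energy at B3LYP-D3/TZVP in the gas phase (above the separate products, each as the data set optimised it on its own).

Now the geometry of the ring. The forecaster thought the proton transfer would be the easiest element, since an amine hydrogen should go readily to an oxygen becoming alkoxide-like. It expected N6-H6 to be stretched but still substantially intact, and it expected O2-N3 to be largely broken. The saddle point shows O2-N3 at 2.08 Å at the transition state and N6-H6 at 1.10 Å. On the nitrogen-oxygen distance: the forecast of 1.85 Å for O2-N3 came out 0.23 Å too short. On the distance from nitrogen to hydrogen: the forecast of 1.25 Å for N6-H6 came out 0.15 Å too long, which counts as a hit.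

How far has each bond changed in that one picture? A word on terms: by bond order is meant the Wiberg bond order in the IAO basis, by charge the IAO charge, at B3LYP-D3(BJ)/def2-SVP on the data set's geometries. On the heavy-atom bonds: C7-O9 has made 70% of its change in bond order at the transition state, O2-N3 has made 63% of its change in bond order, and O9-N3 has made 47% of its change in bond order. On the two bonds to H6: N6-H6 has made 27% of its change in bond order, and H6-O2 has made 25% of its change in bond order. Comparing carbon-oxygen cleavage with the proton: at the transition state, C7-O9 is further along than N6-H6. The imine bond in the making shows a bond order of 1.59 for C7-N6 at the transition state. The two oxygens carry a charge of -0.63 e on O9 and a charge of -0.56 e on O2. Over the whole ring, the several forming and breaking bonds have made 46% of their change in bond order on average, and this is a central transition state.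

Answer: a barrier of 64.6 kcal/mol in electronic energy at B3LYP-D3/TZVP in the gas phase (above the separate reactants, each as the data set optimised it on its own); a central transition state.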